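The bonds to look at in `CS[C:1](=[S:4])[O:9][c:6]1ccccc1OC(C)=O>>CS[C:1]([S:4][c:6]1ccccc1OC(C)=O)=[O:9]` are C6-S4, which has to be made, and C6-O9, which has to be broken. As drawn, from left to right, this step is a 1,3 shift of an aryl group from oxygen to sulfur in O-aryl thiono compounds.

The molecule on the left is a benzene ring with two oxygens on neighbouring ring carbons. One of them, O9, stands on C6 and links that ring carbon to C1. C1 has three partners: O9 by a single bond, S4 by a double bond, and a second sulfur that carries a methyl group. S4 on this side is a terminal atom, bonded to C1 alone. The other ring oxygen belongs to an acetate ester group and stands on the ring carbon next to C6. C6 bears no hydrogen on either side of the step: its partners are its two ring neighbours and one atom outside the ring.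

The molecule on the right is an isomer of the one on the left. Here S4 has two single bonds, one to C6 and one to C1. O9 is a terminal carbonyl oxygen, bonded to C1 alone, and C1 is a carbonyl carbon between two sulfurs, S4 with the aryl ring and the other with the methyl group. O9-C1 rises to a double bond, and C1-S4 drops to a single bond. Read from the ring outward, the chain of reacting atoms runs C6, O9, C1, S4 on the left and C6, S4, C1, O9 on the right.

One set of geometries, optimised at B3LYP-D3(BJ)/def2-SVP, serves both levels; a reaction energy is the difference between the reactant and the product, each at its lowest located minimum; the energies are electronic, in the gas phase. For this step the calculation gives a reaction energy of -12.7 kcal/mol at B3LYP-D3(BJ)/def2-SVP and of -15.3 kcal/mol at B3LYP-D3(BJ)/def2-TZVP; the shift is -2.6 kcal/mol. In this class, with 253 steps counted, the median shift is -2.4 kcal/mol and eight of ten fall between -2.9 kcal/mol and -2.2 kcal/mol; among those counted, this step lies inside that span. For a further step in this class, the reaction energy at B3LYP-D3(BJ)/def2-TZVP is estimated as the one at B3LYP-D3(BJ)/def2-SVP less 2.4 kcal/mol, allowing 0.5 kcal/mol, that span's farthest reach from its median; the margin is on the shift between the two levels alone, not on how accurate either level is. Worked on this step, -12.7 kcal/mol less 2.4 kcal/mol makes -15.1 kcal/mol; the calculation at B3LYP-D3(BJ)/def2-TZVP has -15.3 kcal/mol, a gap of 0.2 kcal/mol, inside the margin; taken over unchanged, the value at B3LYP-D3(BJ)/def2-SVP would lie 2.6 kcal/mol from the one at B3LYP-D3(BJ)/def2-TZVP.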